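A: How high is the barrier in this gold step?

B: Read the drawing first. `[Au+:2]<-1(<-[C:1](C)#[C:4]1c1cc(Cn2c(=O)ccc(c2)C(F)(F)F)ccc1[NH2:5])<-[P:3](C(C)C)(C(C)C)C(C)C>>[Au:2]([C:4]1c2c(ccc(c2)Cn2cc(ccc2=O)C(F)(F)F)[NH2+:5][C:1]=1C)<-[P:3](C(C)C)(C(C)C)C(C)C`

A: What kind of step is that?

B: The step is the attack of an ortho heteroatom on an aryl alkyne bound to gold.

A: And what sits on the metal?

B: At the start Au2 holds triisopropylphosphine. Au2 also holds the C1-C4 triple bond side-on. C1 bears a methyl group, C4 bears the aryl ring, and the amino nitrogen N5 sits on the neighbouring ring carbon. That ring also bears a methylene linked to the nitrogen of a pyridone, and the pyridone carries a trifluoromethyl group. The complex is a cation with one charge, treated without a counterion.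

A: What changes on the way to the end form?

B: In the drawing C1-N5 forms while Au2-C1 breaks. In the end form, C1, C4, N5 and the pair of ring carbons between C4 and N5 make up a five-membered ring. Au2 sits on C4, N5 carries two hydrogens, and the methyl group remains on C1.

A: Where do the figures come from?

B: The origin of both energies and geometries is a neural network potential, OrbMol v2.

A: Did anyone forecast the step blind?

B: The forecaster was given the structures, the type of step, the method and a remark on the start, but no number. The forecaster pictured a linear cationic gold centre pulling electron density from the triple bond, tempered somewhat by the strongly donating phosphine but still leaving the alkyne clearly electrophilic. It judged that attack at C1 needed gold to slip towards C4, with bending at both alkyne carbons. The aniline nitrogen seemed a fair nucleophile, and the poor approach angle of the endo ring closure looked like the main cost, which pointed to a modest barrier. It reasoned that a neutral amine attacking a cationic complex was favourable in charge terms, and it placed the saddle point early to central. In the end form it weighed the new carbon-nitrogen bond and the firm gold-vinyl bond against a non-aromatic ammonium without a base to remove its proton, and it judged the step moderately exothermic. The remote pyridone, it thought, would matter little.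

A: What happens along the path?

B: C1-N5 passes from 2.30 Å in the transition state to 1.53 Å in the second minimum. Au2-C1 runs from 2.30 Å through 2.88 Å at the saddle to 3.17 Å. In the first minimum Au2-C4 is 2.27 Å, at the transition state 2.11 Å, in the second minimum 2.07 Å. C4-C1 passes from 1.23 Å through 1.26 Å in the transition structure to 1.33 Å. The angle Au2-C4-C1 reads 115° at the transition state, against 76° in the first minimum and 136° in the second minimum. At the saddle point Au2-P3 reads 2.30 Å; it is 2.31 Å in the first minimum and 2.32 Å in the second minimum. The angle P3-Au2-C4 passes from 167° in the transition structure to 168° in the second minimum.

A: How did the forecast place that saddle point?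

B: For C1-N5 at the saddle point the guess came to 2.00 Å, 0.30 Å too short. For Au2-C1 at the saddle the guess came to 2.60 Å, 0.28 Å too short.

A: What stands behind the energies?

B: OrbMol v2 was fitted to ωB97M-V/def2-TZVPD; a small network trained at that level on like steps corrected its electronic energies.

A: Then what is the answer to my first question?

B: Barriers count from the starting form, as gas-phase electronic energy. The step climbs over a 15.7 kcal/mol barrier. The path started from one starting conformer. Counted from the start, the final form is 2.3 kcal/mol lower. The electronic energies hold no zero-point energy.

A: And how did the forecast do on the energies?

B: On the barrier the forecaster named 12.0 kcal/mol, which is 3.7 kcal/mol too low. On end minus start the forecaster said -7.0 kcal/mol, which is 4.7 kcal/mol too low.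

A: How much of the cycle does this cover?

B: Just this one step of the cycle was computed.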